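`C[C:8](=[O:6])[N-:4][N+:1]#[C:3]c1ccccc1F`

One bond has to be made, C3-O6, and no bond is broken outright, while C3-N1, N4-C8 and C8-O6 change their order in `C[C:8](=[O:6])[N-:4][N+:1]#[C:3]c1ccccc1F>>C[c:8]1[o:6][c:3](-c2ccccc2F)[n:1][n:4]1`. The step drawn here, read from left to right, is a ring closure of an N-acyl nitrile imine to a 1,3,4-oxadiazole.

The reactant holds an open chain of five heavy atoms: O6, C8, N4, N1, C3. O6 is the oxygen of a carbonyl group whose carbon, C8, also carries a methyl group and N4. N4 bears a formal negative charge and is bonded to N1, which bears a formal positive charge, so the molecule as a whole is neutral. N1 is joined to C3 by a triple bond. C3 carries a phenyl ring with a fluorine on the ring carbon next to the point of attachment. The methyl group and this fluorophenyl group are the substituents of the chain, and no bond within either of them changes. No hydrogen shifts and no atom is added or removed, so reactant and product are isomers.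

C3 and O6 are the two ends of the chain, so the new bond C3-O6 closes a ring. C8-O6, a double bond in the reactant, drops to a single bond. N4-C8, a single bond in the reactant, rises to a double bond. C3-N1, a triple bond in the reactant, is a double bond in the Kekulé structure of the product. The product is a five-membered ring of O6, C3, N1, N4 and C8 with no formal charge on either nitrogen; O6 now bears two ring carbons, C3 the fluorophenyl group and C8 the methyl group.

B3LYP-D3(BJ)/def2-SVP for energies, geometries and harmonic frequencies alike, an ideal gas at 298.15 K and 1 atm; in this class one molecule passes through the saddle point, and barriers count from the reactant at its lowest located minimum. From electronic to Gibbs free energy a barrier adds three changes: zero-point energy, thermal enthalpy, and entropy times minus the temperature. In electronic energy 6.3 kcal/mol, in free energy 7.6 kcal/mol: this reaction's correction comes to +1.3 kcal/mol. One molecule keeps its translation and nearly all its rotation: the entropy term alone comes to +2.2 kcal/mol. Over 97 counted reactions of the class: a median of +0.8 kcal/mol, +0.4 kcal/mol to +1.4 kcal/mol for four in five; here it lies inside that range. A margin of 0.6 kcal/mol around the electronic barrier plus 0.8 kcal/mol took in at least four in five of these reactions: keep it for a further reaction. 6.3 kcal/mol plus 0.8 kcal/mol makes 7.1 kcal/mol; computed: 7.6 kcal/mol; the gap, 0.5 kcal/mol, lies inside the margin.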